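A: Take the step as drawn: `c1(N(Cc2ccco2)CCNc2c3ccc(cc3ncc2)Cl)nc(C)c[c:4](n1)[Cl:9].c1cc[c:8]([O-:3])cc1>>c1cc(c2c(n1)cc(Cl)cc2)NCCN(Cc1occc1)c1n[c:4](cc(n1)C)[O:3][c:8]1ccccc1.[Cl-:9]`. The forecaster reasoned that the ring nitrogens would hold the negative charge that reaches the ring, so C4 should be open to attack.

B: The step is an attack of an anion at a halogen-bearing aromatic carbon.

B: Which atoms do I watch?

A: In the substrate C4 bears Cl9, and in the phenoxide O3 is bonded to C8. In the product O3 bridges C4 and C8, and Cl9 has left as chloride.

B: What would hold C4 back?

A: The forecaster argued that the amino group between the ring nitrogens would donate strongly into the ring. The methyl group would add a small further donation, and both should make C4 less electrophilic.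

B: What did that suggest for the shape of the displacement?

A: Phenoxide was thought to be a fairly weak nucleophile. Chloride was thought to be a good leaving group. The forecaster concluded that an addition intermediate would have little stability. The forecaster pictured one transition state in which C4-O3 would be forming and C4-Cl9 would be clearly stretched.

B: And how high should it be?

A: The forecaster assumed that the bare anion would bind tightly to the amino hydrogen of the side chain. Part of that binding would be lost when the oxygen bonds at C4, and the barrier should rise with that loss. The forecaster judged that this displacement would also have a low intrinsic barrier. The forecaster concluded that the two effects would balance at one figure.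

B: Now the numbers, and what stands behind them?

A: OrbMol v2 (a neural network potential) produced the energies and coordinates. Counting starts at the partners' complex, with gas-phase free energy (low modes treated after Grimme, 1 atm and 298 K).

B: How high is the step?

A: The phenoxide and the substrate face a barrier of 5.7 kcal/mol. The blind forecast of 18.0 kcal/mol for the barrier lay 12.3 kcal/mol too high. The start is one located arrangement of the partners, in one conformer, which need not be the lowest.

B: And the step as a whole?

A: For the products the computation gives a -34.3 kcal/mol reaction energy, between the path's two minima, the products staying together as one complex. Bond orders (Wiberg) and charges were taken from GFN2-xTB.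

B: Then what do the bonds look like at the transition state?

A: The saddle point carries a C4-O3 bond order of 0.38 at the saddle point and a C4-Cl9 bond order of 0.90. Beside them stands a C8-O3 bond order of 1.23.

B: And the lengths, taking the new bond to oxygen?

A: The product has C4-O3 of length 1.36 Å at the path's end. The optimised saddle point has C4-O3 at 1.90 Å at the transition state. The guess of 1.85 Å for C4-O3 turned out 0.05 Å too short.

B: The bond to chlorine?

A: Here the computed structures have C4-Cl9 at 1.73 Å at the path's start and C4-Cl9 measuring 1.78 Å in the transition structure. The forecast of 2.00 Å for C4-Cl9 turned out 0.22 Å too long. The potential mimics ωB97M-V in def2-TZVPD. A shift fitted to DFT on like steps lowered the energy of the saddle point by three tenths of a kcal/mol.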